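What sits at the reacting atoms can be read from the drawing of the step: `Fc1c(F)c(F)c(-c2cc[n:5]cc2)c(F)c1F.C[C:4](=[O:2])[O:6][OH:1]>>Fc1c(F)c(F)c(-c2cc[n+:5]([O-:1])cc2)c(F)c1F.C[C:4]([OH:2])=[O:6]`. The step drawn here, read from left to right, is an oxidation of a pyridine at nitrogen to its N-oxide by a peracid. N5 is the ring nitrogen of the pyridine, and it bears no hydrogen and no substituent. Each of its two ring neighbours is a carbon with one hydrogen. The carbon opposite N5 in this six-membered ring carries a phenyl ring with five fluorine atoms, and two of these fluorines stand on the carbons flanking the carbon that joins the two rings. In the peracid, C4 bears a methyl group, a double bond to O2 and a single bond to O6. O6 is joined by a single bond to O1, and O1 is the end of the chain, with H1 as its one further neighbour. Two bonds form and two break between these atoms. N5-O1 forms and O1-O6 breaks, which hands O1 from the peracid to the ring nitrogen. O1-H1 breaks and H1-O2 forms, placing H1 on the oxygen that is doubly bonded to C4 in the peracid. C4-O2 drops to a single bond and O6-C4 rises to a double bond. N5 now bears O1 and a formal positive charge, O1 bears a formal negative charge, and the peracid has become a carboxylic acid.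

The two barriers are taken from the separated molecules; one level serves throughout, B3LYP-D3(BJ)/def2-SVP, for geometries and harmonic frequencies too; free energies are for ideal gases at 1 atm each, 298.15 K; in this class two molecules meet at the saddle point. A free energy of activation holds more than the electronic barrier: the changes in zero-point energy and thermal enthalpy, and the entropy change times minus the temperature. This step has an electronic barrier of 13.5 kcal/mol; in free energy it stands at 23.6 kcal/mol: a correction of +10.1 kcal/mol. By itself the entropy term is +10.3 kcal/mol: two molecules that moved freely are one unit at the saddle point, and that motion is now vibration. Four in five corrections among 58 counted steps of this class fall between +9.7 kcal/mol and +12.4 kcal/mol; the median is +10.2 kcal/mol; the step told here lies inside that range. On a further step of the class add 10.2 kcal/mol to the electronic barrier and keep a margin of 2.2 kcal/mol: that held in at least four of five counted steps. This step's own sum, 23.7 kcal/mol, misses the computed 23.6 kcal/mol by 0.1 kcal/mol: inside the margin.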